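`CO[C:3](=O)[C@@:4]1(C)[CH:8]=[CH:1][C:9](C(F)F)=[CH:5]1`

One bond has to form and one has to break: C3-C5 forms and C3-C4 breaks, as drawn in `CO[C:3](=O)[C@@:4]1(C)[CH:8]=[CH:1][C:9](C(F)F)=[CH:5]1>>CO[C:3](=O)[C@H:5]1[C:4](C)=[CH:8][CH:1]=[C:9]1C(F)F`. As drawn, from left to right, this step is a [1,5]-sigmatropic shift of an acyl group around a cyclopentadiene ring.

The reactant holds a five-membered carbon ring, read round as C4, C8, C1, C9 and C5. C4 is its saturated carbon and carries a methyl group and the ester group, whose carbonyl carbon is C3. C8 and C1 share a double bond, and so do C9 and C5. C9 carries the difluoromethyl group, and C5 carries a hydrogen. C4 and C5 are neighbours in the ring, so the ester group moves to the adjacent ring atom.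

On the product side C5 is the saturated ring carbon, with its hydrogen and the ester group, C4 keeps the methyl group and C9 keeps the difluoromethyl group. The product ring is five-membered as well. C3 keeps its carbonyl oxygen and its methoxy group on both sides, and what differs at C3 is the ring carbon that holds it. The double bonds change places too: C4-C8 rises to a double bond and C9-C1 rises to a double bond, while C5-C9 drops to a single bond and C1-C8 drops to a single bond.

For the numbers ahead, the level is B3LYP-D3(BJ)/def2-SVP in the gas phase and the energies are given in electronic energy, unless something else is named; a barrier is counted from the minimum at the reactant end of the path. The bond orders are of Wiberg's kind, in the IAO basis. Along the path the bonds change in one stage.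

Where on the path does the transition state lie, with C3 passing from C4 to C5? 55% of the stretch of the path in which the bonds change lies before the transition state. At that place on the path the atom to look at is C3, with C4 and C5 as its two ring partners: the point at 55% of the stretch of the path in which the bonds change has an electronic energy at B3LYP-D3(BJ)/def2-SVP in the gas phase of 27.2 kcal/mol above the minimum at the reactant end of the path, with 1.91 Å for C3-C5 (bond order 0.40), 1.90 Å for C3-C4 (0.43).

How far have the changes at C3 come at the transition state? Judged by how far the bond changes have come at the transition state, 48% on average (under 40% early, over 60% late), the transition state is central; the per cent of the stretch says where it lies on the way, which is another measure.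

How high is the barrier for moving C3 from C4 to C5? Carried from C4 to C5, C3 faces a barrier in electronic energy above the minimum at the reactant end of the path at B3LYP-D3(BJ)/def2-SVP in the gas phase that comes to 27.2 kcal/mol, and beside it stands a barrier in electronic energy above the minimum at the reactant end of the path at ωB97M-V/def2-TZVP//B3LYP-D3(BJ)/def2-SVP in the gas phase that comes to 29.8 kcal/mol.

Next, the bonds to look at are C3-C5 and C3-C4: the point at 98% of the stretch of the path in which the bonds change has an electronic energy at B3LYP-D3(BJ)/def2-SVP in the gas phase of 4.1 kcal/mol above the minimum at the reactant end of the path, with 1.56 Å for C3-C5 (bond order 0.88), 2.27 Å for C3-C4 (0.05). At 98% of that stretch the path is not yet at its end: the energy there lies 10.9 kcal/mol above the minimum at the product end of the path. The step has a reaction energy in electronic energy between the minima at the two ends of the path at B3LYP-D3(BJ)/def2-SVP in the gas phase that comes to -6.8 kcal/mol.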